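Problem. For the step `C/[C:5](=[N:6]\N)[N:1](O)[CH3:8]>>C/[C:5]([N:6](N)[CH3:8])=[N:1]\O`, how high is the barrier and what is the reaction energy? The convention of the answer is this: barriers are counted from the reactant as the data set optimised it on its own; unless something else is named they are given in electronic energy, in the gas phase, at B3LYP-D3/TZVP. The RGD1 data set gives the energies, at B3LYP-D3/TZVP; ours, on the set's geometries, are the bond orders and charges, at B3LYP-D3(BJ)/def2-SVP; the set assigned the saddle point to this reaction with a trained classifier, and it reports no path followed from it at a DFT level.

Solution. The drawn structures say which bonds change. In the reactant `C/[C:5](=[N:6]\N)[N:1]([CH3:8])O` the methyl carbon C8 is bonded to N1, and N1 also bears a hydroxyl group and is singly bonded to C5. C5 is doubly bonded to N6, and N6 bears an amino group. In the product `C/[C:5](=[N:1]\O)[N:6]([CH3:8])N` the methyl group stands on N6, and the double bond of C5 goes to N1. So C8-N6 forms and C8-N1 breaks. N1-C5 rises to a double bond, and C5-N6 drops to a single bond. The reacting atoms C8, N1, C5 and N6 make up a ring of four atoms at the transition state. The reaction is a shift of a methyl group between the two nitrogen atoms that flank C5.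

What kind of saddle point goes with this? The forecaster reasoned that a methyl carbon has no lone pair and no low-lying orbital with which to bind both nitrogen atoms at once. It pictured C8 as a bridge between N1 and N6, and it thought that the substituents of C8 would lie almost flat, as in a carbocation caught between two donors. The forecaster judged that the lone pairs of the nitrogen atoms would give only a little help. From this one would expect a barrier above those of ordinary polar steps. The forecaster thought the product somewhat more stable than the reactant, so that the saddle point should come slightly before the symmetric arrangement. The forming bond should then be a little longer than the breaking one.

Now the geometry. The calculation gives C8-N6 at 2.17 Å and C8-N1 at 2.15 Å at the transition state. On the forming bond: the forecast of 2.10 Å for C8-N6 was 0.07 Å too short, which counts as a hit. On the breaking bond: the forecast of 2.05 Å for C8-N1 was 0.10 Å too short, which counts as a hit.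

How far has each bond changed at the saddle point? For what comes next, by bond order is meant the Wiberg bond order in the IAO basis, by charge the IAO charge, at B3LYP-D3(BJ)/def2-SVP on the data set's geometries. The calculation gives a C8-N6 bond order of 0.41 at the transition state and a C8-N1 bond order of 0.41. In shares of the change, C8-N6 has made 40% of its change in bond order, and C8-N1 has made 59% of its change in bond order. The two bonds of C5 show an N1-C5 bond order of 1.43 and a C5-N6 bond order of 1.44. On where the saddle point stands between the two sides: this is a central transition state.

Now the energies. For the methyl shift the calculation gives a 62.7 kcal/mol barrier in electronic energy at B3LYP-D3/TZVP in the gas phase (above the reactant as the data set optimised it on its own). On the height of the barrier: the blind forecast of 55.0 kcal/mol for the barrier in electronic energy at B3LYP-D3/TZVP in the gas phase (above the reactant as the data set optimised it on its own) was 7.7 kcal/mol too low. For the two sides the calculation gives a reaction energy in electronic energy at B3LYP-D3/TZVP in the gas phase (between the molecules of the two sides, each as the data set optimised it on its own) that comes to -2.7 kcal/mol. The way back from the product has a 65.5 kcal/mol reverse barrier in electronic energy at B3LYP-D3/TZVP in the gas phase (above the product as the data set optimised it on its own).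

Answer: a barrier of 62.7 kcal/mol in electronic energy at B3LYP-D3/TZVP in the gas phase (above the reactant as the data set optimised it on its own); a reaction energy of -2.7 kcal/mol in electronic energy at B3LYP-D3/TZVP in the gas phase (between the molecules of the two sides, each as the data set optimised it on its own).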